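In `O=[S@@:4](c1ccccc1F)[O:2][CH2:8][C:5]#[CH:7]>>O=[S:4](c1ccccc1F)([CH:7]=[C:5]=[CH2:8])=[O:2]`, the bond that has to be made is C7-S4 and the bond that has to be broken is C8-O2. As drawn, from left to right, this step is a [2,3] rearrangement of a propargyl sulfinate to an allenyl sulfone. The reactant `[CH:7]#[C:5][CH2:8][O:2][S@@:4](=O)c1ccccc1F` has a sulfur centre, S4, drawn as a stereocentre. S4 carries one doubly bonded oxygen, the singly bonded oxygen O2, and a phenyl ring with fluorine ortho to the sulfur. O2 links S4 to the methylene carbon C8. C8 is bonded to C5, the inner carbon of a carbon-carbon triple bond whose terminal carbon, C7, bears one hydrogen. At the saddle point the reacting atoms S4, O2, C8, C5 and C7 form a ring of five atoms. In the product `[CH2:8]=[C:5]=[CH:7][S:4](=O)(=[O:2])c1ccccc1F`, C7-S4 is the new bond, C7-C5 drops to a double bond, and C5-C8 and O2-S4 each rise to a double bond. C7, C5 and C8 now make up an allene with C5 at its centre and a methylene end at C8, and S4 bears two doubly bonded oxygens, the fluorophenyl ring and C7. Barriers from the reactant at its lowest located minimum, in electronic energy, in the gas phase, on geometries optimised at B3LYP-D3(BJ)/def2-SVP. -2.7 kcal/mol: by so much this step's barrier moves from M06-2X/def2-TZVP, 33.5 kcal/mol, to ωB97M-V/def2-TZVP, 30.8 kcal/mol. The median move among 85 steps of its class computed alike is -2.7 kcal/mol; between -3.8 kcal/mol and -1.9 kcal/mol fall eight of ten moves: this step lies inside that span. On a next step computed alike the M06-2X/def2-TZVP barrier and the class's median together estimate the barrier that ωB97M-V/def2-TZVP would give, allowance 1.1 kcal/mol: eight of ten or more of the counted steps lay inside. This step's own barriers, 33.5 kcal/mol at M06-2X/def2-TZVP and 30.8 kcal/mol at ωB97M-V/def2-TZVP, differ by 2.7 kcal/mol; adding the median gives 30.8 kcal/mol and leaves 0.0 kcal/mol: within the allowance. This step is itself among the 85 steps counted.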